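How far along its path does the saddle point of this step lie, and where does that stand among steps of the same class?

Let us begin at the reactant end of the path, before any bond has started to change, where the molecule is still one open chain. The whole step, with its atoms labelled, is `Br/[CH:9]=[CH:3]/COC/[CH:4]=[CH:8]/[CH:1]=[CH2:2]>>Br[C@@H:9]1[CH2:2][CH:1]=[CH:8][C@@H:4]2COC[C@H:3]21`.

The step drawn here, read from left to right, is an intramolecular Diels-Alder reaction.

Now read the open chain `[CH2:2]=[CH:1]/[CH:8]=[CH:4]/COC/[CH:3]=[CH:9]/Br` from one end to the other. At one end stands a terminal methylene carbon, C2, double-bonded to C1. C1 is joined by a single bond to C8, and C8 is double-bonded to C4. Those four carbons make up the diene, and C2 and C4 are its two ends. From C4 the chain runs through a methylene group, an oxygen atom and a second methylene group to C3. C3 is double-bonded to C9, and C9 closes the chain at the other end of the molecule. C3 and C9 are the two carbons that meet the diene.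

Next, look at what each reacting atom carries. C2 has two hydrogens and no other group. C1 and C8 each carry one hydrogen. C4 carries one hydrogen and a methylene group of the linking chain. C3 likewise carries one hydrogen and the other methylene group of that chain. C9 carries one hydrogen and the bromine atom. The oxygen is bonded to neither C3 nor C4; a methylene group stands between it and each of them.

Now the bonds. Two bonds form in this step. C2-C9 forms between the terminal methylene carbon and the bromine-bearing carbon. C4-C3 forms between the two carbons that carry the linking chain. No bond breaks outright, and the remaining changes are changes of order. C9-C3 drops to a single bond. C2-C1 drops to a single bond, and C8-C4 drops to a single bond as well. C1-C8 rises to a double bond, the one double bond left in the product.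

That product is `Br[C@@H:9]1[CH2:2][CH:1]=[CH:8][C@@H:4]2COC[C@@H:3]12`. Its six-membered ring runs through C9, C2, C1, C8, C4 and C3, in that order. Its five-membered ring holds C3, C4, the two methylene groups and the oxygen atom, and the two rings share C4-C3. C9 still bears the bromine atom and now stands between C2 and C3. As drawn, C9, C4 and C3 are stereocentres.

Counted from the minimum at the reactant end of the path, the energies are electronic, at B3LYP-D3(BJ)/def2-SVP in the gas phase; how far a bond has come is measured by the share made of its change in Wiberg bond order from end to end of the path. The step has a barrier of 22.4 kcal/mol and a reaction energy of -38.4 kcal/mol. The saddle point has C2-C9 at 2.34 Å (bond order 0.33) and C4-C3 at 2.18 Å (bond order 0.34). There the two forming bonds have come 34% of their way on the mean; in its class, 166 steps computed alike, the median is 35% and eight of ten lie between 33% and 38%: this step lies at the lower edge of that span, within a point of its end. Up to a reaction energy of -36.3 kcal/mol, their median, these steps make up the more downhill half, with saddle points at a median of 34%; the other half at 37%: in this class the bonds have come less far at the saddle points of the more downhill steps; this step is of the more downhill half. Three classes, computed alike and ordered by their median reaction energies, each with that median and, behind it, the median of how far the bonds have come at its saddle points: this step's class, 166 steps: -36.3 kcal/mol, 35%; a 1,3-dipolar cycloaddition of a sulfine (a thiocarbonyl oxide) to an alkene, 299 steps: -30.6 kcal/mol, 37%; a retro-Diels-Alder loss of an alkyne from a 7-oxanorbornadiene to a furan, 90 steps: +11.2 kcal/mol, 60%. In this step's class the bonds have come within 3 points of the class's median in eight of ten or more of the steps: so much to allow for on a next step of the class; less far the more downhill that next step is. At the more reliable ωB97M-V/def2-TZVP the median reaction energy for the 1,3-dipolar cycloaddition of a sulfine to an alkene would be about -27 kcal/mol in place of -30.6 kcal/mol.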